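The bonds to be made and broken are read off the reaction as drawn: `C[c:4]1[n:3][n:8](-c2cccc(Br)c2)[c:6](=O)[o:5]1>>C[C:4]#[N+:3][N-:8]c1cccc(Br)c1.O=[C:6]=[O:5]`. As drawn, from left to right, this step is a loss of carbon dioxide from a 1,3,4-oxadiazol-2(3H)-one to a nitrile imine. Two bonds break, C4-O5 and N8-C6, and the drawing marks no new bond between atoms that are unbonded on the left. The left side is one molecule, `C[c:4]1[n:3][n:8](-c2cccc(Br)c2)[c:6](=O)[o:5]1`, and its ring has five members: two carbon atoms, two nitrogen atoms and one oxygen atom. C4 carries a methyl group. N8 carries a meta-bromophenyl group. C6 carries a carbonyl oxygen outside the ring. C6 and O5 are neighbours in the ring, and the two bonds that break are the ones that tie this pair to C4 and N8. The right side holds two molecules. One is `C[C:4]#[N+:3][N-:8]c1cccc(Br)c1`, the nitrile imine, an open chain of C4, N3 and N8. On this side C4-N3 is drawn as a triple bond, with a positive formal charge on N3 and a negative formal charge on N8. The other molecule is `O=[C:6]=[O:5]`, carbon dioxide, which contains C6 and O5 and the former carbonyl oxygen. In it C6-O5 rises to a double bond. Throughout this class one molecule becomes two; energies, geometries and harmonic frequencies alike come from B3LYP-D3(BJ)/def2-SVP, gas phase; each reaction energy is the difference between the separate, relaxed molecules of the two sides: what the product side has, less what the reactant side has; free energies are for ideal gases at 298.15 K, each species at 1 atm. For this step the calculation gives a reaction energy of 43.9 kcal/mol in electronic energy and of 27.2 kcal/mol in free energy: its correction is -16.7 kcal/mol. -14.1 kcal/mol is the entropy term by itself: splitting one molecule into two trades vibration for translation and rotation; the remaining -2.6 kcal/mol of the correction comes from zero-point energy and thermal enthalpy. Leaving the class aside and counting all 8,144 computed steps in which one molecule becomes two, none larger than 24 non-hydrogen atoms, around a median of -15.1 kcal/mol, four in five of the corrections lie from -17.1 kcal/mol to -13.3 kcal/mol; so a step of no known class is estimated by its electronic reaction energy less 15.1 kcal/mol, with 2.0 kcal/mol as the margin. The margin is too narrow for some kinds of splitting, though, which take off about 18 kcal/mol. Within the class, over 111 counted steps, the correction has its median at -16.4 kcal/mol; -16.9 kcal/mol to -15.7 kcal/mol holds four of five; the step told here stands inside that range. The finer rule puts the reaction energy in free energy of a further step of the class at its electronic reaction energy less 16.4 kcal/mol, margin 0.7 kcal/mol, as far as that range reaches from the median; the two margins come from how far the corrections scatter; the error of the level itself is in neither. On this step the coarser rule gives 28.8 kcal/mol against 27.2 kcal/mol computed: 1.6 kcal/mol apart, inside the coarser rule's margin of 2.0 kcal/mol. By the class's rule the estimate is 43.9 kcal/mol less 16.4 kcal/mol, or 27.5 kcal/mol: a gap of 0.3 kcal/mol to the computed 27.2 kcal/mol, inside that rule's margin of 0.7 kcal/mol; here the class's rule comes nearer.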